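`O=C(C(F)(F)F)[C:2]1=[CH:5][C@H:4](c2ccccc2)[S:6](=O)(=O)[CH2:9]1`

Start with the ring of the reactant. S6 carries two oxygens and stands between two different carbons: C4 bears a phenyl group and one hydrogen, while C9 is a methylene. Next to C4 sits C5, a ring carbon with one hydrogen, double-bonded to C2. C2 carries the trifluoroacetyl group and is joined to C9, and that closes a ring of five atoms. The step as drawn is `O=C(C(F)(F)F)[C:2]1=[CH:5][C@H:4](c2ccccc2)[S:6](=O)(=O)[CH2:9]1>>O=C(C(F)(F)F)[C:2](/[CH:5]=[CH:4]/c1ccccc1)=[CH2:9].O=[S:6]=O`.

As drawn, from left to right, this step is a cheletropic loss of sulfur dioxide from a 3-sulfolene to a diene.

Reading the two sides against each other, C4-S6 and C9-S6 break, and the sulfur leaves with both of its oxygens. C4-C5 rises to a double bond, C2-C9 rises to a double bond, and C5-C2 drops to a single bond. The phenyl group stays on C4 and the trifluoroacetyl group stays on C2.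

The saddle point and the minima on both sides were optimised at B3LYP-D3(BJ)/def2-SVP in the gas phase. Two further levels are single points on those same structures. What does the barrier come to at each level? What reaction energy goes with each?

What follows is electronic energy at B3LYP-D3(BJ)/def2-SVP in the gas phase wherever nothing else is named, with each barrier counted from the reactant at its lowest located minimum. Getting from the ring to the saddle point costs a barrier of 15.7 kcal/mol in electronic energy above the reactant at its lowest located minimum at B3LYP-D3(BJ)/def2-SVP in the gas phase. The first single point on those structures gives a barrier of 15.9 kcal/mol in electronic energy above the reactant at its lowest located minimum at B3LYP/6-31G(d)//B3LYP-D3(BJ)/def2-SVP in the gas phase. The second single point gives a barrier of 26.0 kcal/mol in electronic energy above the reactant at its lowest located minimum at M06-2X/6-31G(d)//B3LYP-D3(BJ)/def2-SVP in the gas phase.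

Now the far end of the path, with the diene and sulfur dioxide apart from each other. Here the calculation has a 7.5 kcal/mol reaction energy in electronic energy between the separate, relaxed molecules of the two sides at B3LYP-D3(BJ)/def2-SVP in the gas phase. The first single point brings a 1.2 kcal/mol reaction energy in electronic energy between the separate, relaxed molecules of the two sides at B3LYP/6-31G(d)//B3LYP-D3(BJ)/def2-SVP in the gas phase. The second brings a 14.1 kcal/mol reaction energy in electronic energy between the separate, relaxed molecules of the two sides at M06-2X/6-31G(d)//B3LYP-D3(BJ)/def2-SVP in the gas phase.

Back to the barrier, and how far each single point stands from the level of the structures. In electronic energy in the gas phase, the change from B3LYP-D3(BJ)/def2-SVP to B3LYP/6-31G(d)//B3LYP-D3(BJ)/def2-SVP moves the barrier, counted from the reactant at its lowest located minimum, by 0.2 kcal/mol, which counts as about the same. For the remaining level, in electronic energy in the gas phase, the change from B3LYP-D3(BJ)/def2-SVP to M06-2X/6-31G(d)//B3LYP-D3(BJ)/def2-SVP raises the barrier, counted from the reactant at its lowest located minimum, by 10.3 kcal/mol.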